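`O=[N+]([O-])c1ccc[c:2](-[c:8]2[n:3][o:5][c:9](=O)[o:7]2)c1`

Begin with the ring. C8 carries the aryl group through C2 and stands in a five-membered ring between N3 and O7. C9, the carbonyl carbon of that ring, stands between O5 and O7, and N3 is joined directly to O5. On the benzene ring the nitro group sits meta to C2, so it stands on no reacting atom.

The reaction as drawn is `O=[N+]([O-])c1ccc[c:2](-[c:8]2[n:3][o:5][c:9](=O)[o:7]2)c1>>O=[C:9]=[O:5].O=[N+]([O-])c1ccc[c:2]([N:3]=[C:8]=[O:7])c1`. The step drawn here, read from left to right, is a loss of carbon dioxide from a dioxazolone to an isocyanate (the Lossen type). Read off the drawing, C2-N3 forms and three bonds break: C2-C8, N3-O5 and C9-O7. The aryl group thus passes from C8 to N3. C9 leaves with O5 and its carbonyl oxygen as carbon dioxide, and C8 stays on N3 and O7 in the isocyanate.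

The forecaster pictured one concerted event, with the aryl group moving onto N3 as N3-O5 stretched. The forecaster reasoned that the weak N3-O5 bond would let the ring fragment readily. It thought that the nitro group would make the aryl group a somewhat poorer migrating group and raise the barrier slightly. The forecaster expected a downhill reaction, since two very stable cumulated products would come from a ring with a weak nitrogen-oxygen bond.

How high does the saddle point stand? Energies are given in electronic energy at ωB97M-V/def2-TZVP//B3LYP-D3(BJ)/def2-SVP in the gas phase, unless something else is named, and a barrier is counted from the reactant at its lowest located minimum. The calculation gives a barrier of 44.8 kcal/mol in electronic energy above the reactant at its lowest located minimum at ωB97M-V/def2-TZVP//B3LYP-D3(BJ)/def2-SVP in the gas phase. The blind forecast of 32.0 kcal/mol for the barrier in electronic energy above the reactant at its lowest located minimum at ωB97M-V/def2-TZVP//B3LYP-D3(BJ)/def2-SVP in the gas phase was 12.8 kcal/mol too low.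

The starting point of that count is a matter of choice. Taken from a second zero, the same saddle point has a barrier of 44.7 kcal/mol in electronic energy above the minimum at the reactant end of the path at ωB97M-V/def2-TZVP//B3LYP-D3(BJ)/def2-SVP in the gas phase.

The level of theory is the other thing that varies here, while the structures stay as they are. Keeping the structures of the saddle point and of the minima on both sides as B3LYP-D3(BJ)/def2-SVP gave them, the barrier in electronic energy above the reactant at its lowest located minimum in the gas phase is 42.4 kcal/mol at B3LYP-D3(BJ)/def2-SVP, 38.1 kcal/mol at B3LYP-D3(BJ)/def2-TZVP, 46.7 kcal/mol at M06-2X/6-311+G(d,p), 49.4 kcal/mol at M06-2X/def2-TZVP and 44.8 kcal/mol at ωB97M-V/def2-TZVP. Each shift below is taken against the level that supplied the geometries. In electronic energy in the gas phase, the change from B3LYP-D3(BJ)/def2-SVP to B3LYP-D3(BJ)/def2-TZVP//B3LYP-D3(BJ)/def2-SVP lowers the barrier, counted from the reactant at its lowest located minimum, by 4.3 kcal/mol. Next, in electronic energy in the gas phase, the change from B3LYP-D3(BJ)/def2-SVP to M06-2X/6-311+G(d,p)//B3LYP-D3(BJ)/def2-SVP raises the barrier, counted from the reactant at its lowest located minimum, by 4.3 kcal/mol. Finally, in electronic energy in the gas phase, the change from B3LYP-D3(BJ)/def2-SVP to M06-2X/def2-TZVP//B3LYP-D3(BJ)/def2-SVP raises the barrier, counted from the reactant at its lowest located minimum, by 7.0 kcal/mol.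

What remains is where the step leads. The path closes with a reaction energy in electronic energy between the minima at the two ends of the path at ωB97M-V/def2-TZVP//B3LYP-D3(BJ)/def2-SVP in the gas phase that comes to -42.2 kcal/mol. The same path shows a reaction energy in electronic energy between the minima at the two ends of the path at B3LYP-D3(BJ)/def2-SVP in the gas phase that comes to -47.5 kcal/mol. A further count yields a reaction energy in electronic energy between the separate, relaxed molecules of the two sides at ωB97M-V/def2-TZVP//B3LYP-D3(BJ)/def2-SVP in the gas phase that comes to -39.3 kcal/mol. The blind forecast of -50.0 kcal/mol for the reaction energy in electronic energy between the separate, relaxed molecules of the two sides at ωB97M-V/def2-TZVP//B3LYP-D3(BJ)/def2-SVP in the gas phase was 10.7 kcal/mol too low.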